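In `c1ccc([N-:2][N+:6]#[CH:5])cc1` one terminus, C5, is a carbon that carries a single hydrogen and is triple-bonded to N6, which bears the formal positive charge. The other terminus, N2, bears the formal negative charge and the phenyl group. In `COC(=O)O[CH:7]=[CH2:1]` the double bond joins C7 and C1: C7 carries one hydrogen and the oxygen of the methyl carbonate group, whereas C1 is a bare methylene end. These two molecules can join in two ways, each with two new bonds, and the paths take their names from the atom that ends up bonded to the substituted carbon C7. On the path called substituted carbon at nitrogen, C5-C1 and N2-C7 form, as drawn in `c1ccc([N-:2][N+:6]#[CH:5])cc1.COC(=O)O[CH:7]=[CH2:1]>>COC(=O)O[C@@H:7]1[N:2](c2ccccc2)[N:6]=[CH:5][CH2:1]1`. On the path called substituted carbon at carbon, C5-C7 and N2-C1 form, as drawn in `c1ccc([N-:2][N+:6]#[CH:5])cc1.COC(=O)O[CH:7]=[CH2:1]>>COC(=O)O[C@@H:7]1[CH:5]=[N:6][N:2](c2ccccc2)[CH2:1]1`. C1-C7 drops to a single bond and C5-N6 drops to a double bond on both paths. Each product has a five-membered ring of the atoms N2, N6, C5, C1 and C7, and the two rings differ in the sequence of these atoms. In `COC(=O)O[C@H:7]1[CH2:1][CH:5]=[N:6][N:2]1c1ccccc1` C7 stands between N2 and C1, and in `COC(=O)O[C@@H:7]1[CH:5]=[N:6][N:2](c2ccccc2)[CH2:1]1` C7 stands between C5 and C1. Both products keep the phenyl group on N2 and the carbonate group on C7.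

The forecaster reasoned that the oxygen on C7 would feed electron density into the double bond and that the filled orbital of the alkene would be largest on C1. The forecaster thought that C5 would be the electrophilic end of the other molecule and that N2 would be the nucleophilic end. It reasoned that the best orbital match would therefore join C5 to C1 and N2 to C7. It argued that the rival pairing of C5 with C7 would be an electronic mismatch. The forecaster expected that the substituted carbon at nitrogen path would have the lower barrier. The forecaster judged that the separation between the two barriers would be clear rather than marginal. Unless the sentence names something else, read every energy as electronic energy at ωB97M-V/def2-TZVP on geometries from B3LYP-D3(BJ)/def2-SVP in the gas phase and every barrier as measured from the separated molecules. The blind forecast that the substituted carbon at nitrogen path would have the lower barrier holds: the barrier in electronic energy above the separated molecules at ωB97M-V/def2-TZVP//B3LYP-D3(BJ)/def2-SVP in the gas phase on the substituted carbon at carbon path, 7.2 kcal/mol, is higher than that on the substituted carbon at nitrogen path, 3.9 kcal/mol. As for the size of the separation, the blind forecast of 3.0 kcal/mol for the gap by which the substituted carbon at nitrogen path would lie below the other, both barriers taken in electronic energy above the separated molecules at ωB97M-V/def2-TZVP//B3LYP-D3(BJ)/def2-SVP in the gas phase, came out 0.3 kcal/mol too small, which counts as a hit.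

The geometries of the two saddle points come next. The charges are IAO charges and the bond orders are of Wiberg's kind, in the IAO basis, at B3LYP-D3(BJ)/def2-SVP. At each transition state the reacting atoms form a ring of five atoms. One optimised saddle point shows C5-C1 at 2.27 Å and N2-C7 at 2.54 Å at the transition state of the substituted carbon at nitrogen path. The other optimised saddle point shows C5-C7 at 2.25 Å and N2-C1 at 2.43 Å at the transition state of the substituted carbon at carbon path. The transition state is early in both paths. Compared directly, the barrier in electronic energy above the separated molecules at ωB97M-V/def2-TZVP//B3LYP-D3(BJ)/def2-SVP in the gas phase of the substituted carbon at carbon path lies 3.3 kcal/mol above that of the substituted carbon at nitrogen path. The substituted carbon at nitrogen path is favoured over the substituted carbon at carbon path, of the paths computed.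

What separates the two saddle points in their charges? Four atoms can be compared. At the carbon terminus, the charge on C5 at the transition state of the substituted carbon at nitrogen path, -0.12 e, and that at the transition state of the substituted carbon at carbon path, -0.13 e, are about the same. At the nitrogen terminus, the charge on N2 at the transition state of the substituted carbon at nitrogen path, -0.22 e, is more negative than that at the transition state of the substituted carbon at carbon path, -0.19 e. The two carbons of the original double bond are read one path at a time. On the first path the saddle point has C1 with a charge of -0.33 e at the transition state of the substituted carbon at nitrogen path and C7 with a charge of 0.05 e. On the second path the saddle point has C1 with a charge of -0.30 e at the transition state of the substituted carbon at carbon path and C7 with a charge of 0.03 e. Turning to the ring products, the reaction energy in electronic energy between the separate, relaxed molecules of the two sides at ωB97M-V/def2-TZVP//B3LYP-D3(BJ)/def2-SVP in the gas phase on the substituted carbon at nitrogen path, -73.1 kcal/mol, is lower than that on the substituted carbon at carbon path, -68.0 kcal/mol. Finally, the barrier in electronic energy above the separated molecules at B3LYP-D3(BJ)/def2-SVP in the gas phase on the substituted carbon at nitrogen path, -1.0 kcal/mol, is lower than that on the substituted carbon at carbon path, 3.8 kcal/mol.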